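The reaction as drawn is `[H]/N=[CH:7]\[CH:2]=C.C[NH:5]NN>>[H]/N=[CH:7]\[N:5](C)NN.C=[CH2:2]`.

On the reactant side stand two molecules: a chain of three nitrogens with a methyl group on one end nitrogen, and an imine whose carbon carries a vinyl group. Partner A is `C[NH:5]NN`, which bears H5 and N5, and partner B is `[H]/N=[CH:7]\[CH:2]=C`, which bears C2 and C7. Two bonds form, H5-C2 and N5-C7; two bonds break, N5-H5 and C7-C2. The products are an amidine and ethene.

In the calculation, where the path begins and where it ends, the molecules lie side by side in one complex.

Bond by bond, the Wiberg order (IAO basis, at B3LYP-D3(BJ)/def2-SVP) at the reactant end of the path, then at the transition state, then at the product end: H5-C2 0.00, 0.25, 0.96; N5-C7 0.02, 0.73, 1.13; N5-H5 0.91, 0.57, 0.00; C7-C2 1.09, 0.42, 0.00.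

N5-C7 joins the methyl-bearing nitrogen to the imine carbon, and H5-C2 joins that nitrogen's hydrogen to the inner vinyl carbon; at the transition state N5-C7, which forms, has gone through 65% of its change in bond order, the most among the bonds that form or break, and H5-C2, which forms, through 27%, the least.

The four reacting atoms close a ring of four at the transition state, and each partner must change shape to take its place in it. The calculation finds that to reach its shape at the transition state partner B needs 75.9 kcal/mol of electronic energy and partner A 14.5 kcal/mol at B3LYP-D3(BJ)/def2-SVP in the gas phase: the larger part of the distortion is partner B's. Beside this stands an electronic interaction energy of -20.4 kcal/mol between the two distorted partners at the transition state at B3LYP-D3(BJ)/def2-SVP in the gas phase.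

Atom by atom, the IAO charge, at B3LYP-D3(BJ)/def2-SVP, in e at the reactant end of the path, the transition state, the product end: H5 0.24, 0.27, 0.14; N5 -0.32, -0.11, -0.12; C7 0.04, 0.13, 0.12; C2 -0.15, -0.39, -0.27.

C2 is the vinyl carbon bonded to the imine carbon, the atom that leaves with the ethene. For this carbon, at the transition state C2 is more negative than at the reactant end of the path, by 0.24 e, and than at the product end, by 0.12 e.

N5 carries the methyl group, the hydrogen H5 and the rest of the nitrogen chain. Computed atom by atom, the largest shift toward positive charge among the named atoms on the way to the transition state is N5's: 0.21 e.

The Wiberg orders of an atom's own changing bonds, summed at the reactant end of the path, then at the transition state, then at the product end: C2 (H5-C2 and C7-C2): 1.09, 0.67, 0.96, with its lowest value at the transition state; N5 (N5-C7 and N5-H5): 0.93, 1.30, 1.13, with its highest value at the transition state.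

Lowest at the transition state, by 0.10 or more against both ends, in 95, neither lowest nor highest by that much in 5, highest in 0: that is how the sum of the orders of an atom's changing bonds stands in every 100 named atoms, in the steps computed for this set as this one was, that have two or more such bonds and are more negative at the transition state than at either end of the path; C2 is among the 95 with the lowest sum at the transition state.

For the passage of H5, N5, C7 and C2 through the ring, the computed result is a barrier in electronic energy above the separated molecules at ωB97M-V/def2-TZVP//B3LYP-D3(BJ)/def2-SVP in the gas phase that comes to 76.9 kcal/mol.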